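`Fc1ccc(/[CH:9]=[CH:4]/[CH2:1][B:2](Cl)Cl)cc1`

A dichloroboryl group sits on C1, a methylene carbon bonded to the alkene carbon C4. C4 is double-bonded to C9, and C9 carries the para-fluorophenyl ring. The reaction as drawn is `Fc1ccc(/[CH:9]=[CH:4]/[CH2:1][B:2](Cl)Cl)cc1>>Fc1ccc([C@@H:9]([CH:4]=[CH2:1])[B:2](Cl)Cl)cc1`. The step drawn here, read from left to right, is a 1,3-borotropic shift of an allylboron compound. B2-C9 forms and B2-C1 breaks. C1-C4 rises to a double bond, and C4-C9 drops to a single bond.

The forecaster assumed a concerted shift through a partially bridged saddle point. The forecaster pictured the empty p orbital of boron reaching C9 through a compact cycle. The forecaster reasoned that lone pairs on the two chlorines would donate into that orbital. That donation should weaken the first contact between boron and the alkene. The barrier should therefore stand above that of boranes with only hydrogen or alkyl groups. It should stay beneath that of fully oxygenated boron. The fluorinated ring should help by stabilising partial positive charge at C9. For the reaction energy the forecaster reasoned that losing the conjugation of alkene and ring would cost energy. Interaction of the empty orbital with the ring should recover part of that cost. The forecaster concluded that the step would be mildly uphill.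

The energies need a convention: unless something else is named, an energy here is an electronic energy at ωB97M-V/def2-TZVP on geometries from B3LYP-D3(BJ)/def2-SVP in the gas phase and a barrier is counted from the reactant at its lowest located minimum. The climb to the saddle point comes out as a 22.4 kcal/mol barrier in electronic energy above the reactant at its lowest located minimum at ωB97M-V/def2-TZVP//B3LYP-D3(BJ)/def2-SVP in the gas phase. The blind forecast of 22.0 kcal/mol for the barrier in electronic energy above the reactant at its lowest located minimum at ωB97M-V/def2-TZVP//B3LYP-D3(BJ)/def2-SVP in the gas phase came out 0.4 kcal/mol too low, which counts as a hit. From where else can the count start? The end of the path itself is a starting point of its own, and it yields a 22.4 kcal/mol barrier in electronic energy above the minimum at the reactant end of the path at ωB97M-V/def2-TZVP//B3LYP-D3(BJ)/def2-SVP in the gas phase.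

The level of theory comes next. One set of structures, the saddle point and the minima on both sides as optimised at B3LYP-D3(BJ)/def2-SVP, gives a barrier in electronic energy above the reactant at its lowest located minimum in the gas phase of 26.1 kcal/mol at B3LYP-D3(BJ)/def2-SVP, 28.4 kcal/mol at B3LYP/6-31G(d), 25.9 kcal/mol at B3LYP-D3(BJ)/6-31G(d) and 22.4 kcal/mol at ωB97M-V/def2-TZVP. Taken against the geometries' own level, from B3LYP-D3(BJ)/def2-SVP to B3LYP/6-31G(d)//B3LYP-D3(BJ)/def2-SVP the barrier, counted from the reactant at its lowest located minimum, rises by 2.3 kcal/mol; both barriers are in electronic energy in the gas phase. The second comparison of this kind runs as follows in the same terms: from B3LYP-D3(BJ)/def2-SVP to B3LYP-D3(BJ)/6-31G(d)//B3LYP-D3(BJ)/def2-SVP the barrier, counted from the reactant at its lowest located minimum, moves by 0.2 kcal/mol: the two values count as about the same; both barriers are in electronic energy in the gas phase.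

The medium is varied last. For the first solvent, at B3LYP-D3(BJ)/def2-SVP, in electronic energy, a conductor-like polarizable continuum model of acetonitrile in place of the gas phase lowers the barrier, counted from the reactant at its lowest located minimum, by 2.9 kcal/mol, and at B3LYP-D3(BJ)/def2-SVP, in electronic energy, the SMD (solvation model based on density) continuum model of acetonitrile in place of the gas phase lowers the barrier, counted from the reactant at its lowest located minimum, by 2.4 kcal/mol. For the other solvent, at B3LYP-D3(BJ)/def2-SVP, in electronic energy, a conductor-like polarizable continuum model of toluene in place of the gas phase lowers the barrier, counted from the reactant at its lowest located minimum, by 1.5 kcal/mol, and at B3LYP-D3(BJ)/def2-SVP, in electronic energy, the SMD (solvation model based on density) continuum model of toluene in place of the gas phase moves the barrier, counted from the reactant at its lowest located minimum, by 0.7 kcal/mol: the two values count as about the same.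

The path has a reaction energy that comes to 4.5 kcal/mol in electronic energy between the minima at the two ends of the path at ωB97M-V/def2-TZVP//B3LYP-D3(BJ)/def2-SVP in the gas phase. It also has a reaction energy that comes to 6.1 kcal/mol in electronic energy between the minima at the two ends of the path at B3LYP-D3(BJ)/def2-SVP in the gas phase. The step has a reaction energy that comes to 4.4 kcal/mol in electronic energy between the reactant and the product, each at its lowest located minimum at ωB97M-V/def2-TZVP//B3LYP-D3(BJ)/def2-SVP in the gas phase. The blind forecast of 4.0 kcal/mol for the reaction energy in electronic energy between the reactant and the product, each at its lowest located minimum at ωB97M-V/def2-TZVP//B3LYP-D3(BJ)/def2-SVP in the gas phase came out 0.4 kcal/mol too low, which counts as a hit.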